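`[Au+:1]<-1(<-[C:4](#[C:3]1C)c1c(c(C2CCN(C(=O)C3CCC3)[N:2]=2)cc(c1)OC)[NH2:5])<-[C:7]1N(C(=C(C)N1C)C)C>>[Au:1]([C:4]1=[C:3]([NH2+:5]c2c(cc(cc21)OC)C1=[N:2]N(C(C2CCC2)=O)CC1)C)<-[C:7]1N(C)C(C)=C(N1C)C`

The energies and geometries stem from the neural network potential OrbMol v2. Start at the far end of the drawing, at the cyclobutane ring. It carries a carbonyl group, and the carbonyl carbon sits on a nitrogen of a five-membered ring. The neighbouring ring nitrogen is N2, joined by a double bond to the ring carbon that is bonded to the benzene ring. The next benzene carbon holds the amino group of N5, with H5 among its hydrogens. A methoxy group sits further round the benzene ring, and the carbon on the other side of the amino carbon holds C4. C4 is triple-bonded to C3, and C3 carries a methyl group. That pair leads us to the metal, Au1. Arrows mark ligand atoms that lend electrons to the metal, and arrows from neighbouring carbons stand together for one side-on hold. At the start Au1 carries a tetramethyl imidazolylidene carbene. The system is a singly charged cation, treated without a counterion. What happens here is the attack of an ortho heteroatom on an aryl alkyne bound to gold. As drawn, C3-N5 forms while Au1-C3 breaks. The end form has a five-membered ring made of C3, C4, N5 and two benzene carbons, with C4 on Au1 and H5 still on N5.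

The drawing leaves things open. How far apart are C3 and N5 at the top? Does Au1 let go of C3 early or late, and how does it settle onto C4? Does H5 stay near N2 along the way? What does the climb cost, and where does the step land?

C3-N5 passes from 2.31 Å at the top to 1.50 Å at the finish. Au1-C3 moves from 2.23 Å at the outset to 2.65 Å at the top and to 3.05 Å at the finish. Au1-C4 is 2.22 Å at the outset, 2.09 Å at the top and 2.05 Å at the finish. C4-C3 reads 1.26 Å at the top, against 1.23 Å at the outset and 1.34 Å at the finish. At the outset the angle Au1-C4-C3 is 74°, at the top 102°, at the finish 127°. The angle C7-Au1-C4 passes from 176° at the top to 179° at the finish. At the top the distance H5···N2 comes to 2.0 Å; it is 1.9 Å at the outset and 2.5 Å at the finish.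

Now the energies. OrbMol v2 was fitted to ωB97M-V/def2-TZVPD; a small network taught at that level on like steps corrected the electronic energies. Zero-point energy is left out of the electronic energies. The measure is gas-phase electronic energy, from the starting form, except where stated. The climb costs a barrier that comes to 11.1 kcal/mol in electronic energy. The path began from one initial conformer. The second count gives an activation barrier of 12.9 kcal/mol in free energy (298 K, one atmosphere, low modes treated after Grimme). The correction enters the electronic energy only, and the thermal terms are the potential's own. Counted from the start, the final form is 16.0 kcal/mol lower in electronic energy. The finish faces a return barrier of 27.1 kcal/mol in electronic energy. In free energy at 298 K, the end minus the start is -11.1 kcal/mol.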